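Note to self: start from the drawing, `C/[N+:5]([CH2-:6])=[CH:4]/C.C[C:9]#[C:7]c1ncco1>>C[N:5]1[CH2:6][C:9](C)=[C:7](c2ncco2)[C@H:4]1C`. In the left partner, C4 carries a methyl group and one hydrogen, N5 carries a methyl group and a formal positive charge, and C6 is a bare methylene end with a formal negative charge. N5 stands in the middle of this three-atom unit, with C4 and C6 at its ends. On the alkyne, C9 carries a methyl group. C7 carries a five-membered ring with one nitrogen and one oxygen, joined through the ring carbon between those two atoms.

As drawn, from left to right, this step is a 1,3-dipolar cycloaddition of an azomethine ylide to an alkyne.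

Two new bonds form, C4-C7 and C6-C9. C4-N5 drops to a single bond, and C7-C9 drops to a double bond. The drawn product has a five-membered ring made of N5, C6, C9, C7 and C4, and the side ring on C7 and all three methyl groups appear in it unchanged.

The saddle point and the minima on both sides were optimised at B3LYP-D3(BJ)/def2-SVP in the gas phase. At that saddle point the reacting atoms form a ring of five atoms. Every other level here is a single point on those same geometries. So, what does each change of level do to the barrier? How high is the barrier at each level? And what reaction energy does each level give?

Energies are given in electronic energy at B3LYP-D3(BJ)/def2-SVP in the gas phase and a barrier is counted from the complex of the two partners, unless something else is named.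

Shifts come first, one functional after another, with the pair that shares a functional and differs in basis set kept for the end. To begin, in electronic energy in the gas phase, the change from B3LYP-D3(BJ)/def2-SVP to M06-2X/6-31G(d)//B3LYP-D3(BJ)/def2-SVP moves the barrier, counted from the complex of the two partners, by 0.2 kcal/mol: the two values count as about the same. Next, in electronic energy in the gas phase, the change from B3LYP-D3(BJ)/def2-SVP to PBE0-D3(BJ)/def2-TZVP//B3LYP-D3(BJ)/def2-SVP lowers the barrier, counted from the complex of the two partners, by 1.1 kcal/mol. Third in line, in electronic energy in the gas phase, the change from B3LYP-D3(BJ)/def2-SVP to ωB97M-V/def2-TZVP//B3LYP-D3(BJ)/def2-SVP raises the barrier, counted from the complex of the two partners, by 1.6 kcal/mol. Now the pair: in electronic energy in the gas phase, the change from B3LYP-D3(BJ)/def2-SVP to ωB97X-D/6-311+G(d,p)//B3LYP-D3(BJ)/def2-SVP raises the barrier, counted from the complex of the two partners, by 1.9 kcal/mol. With the other basis set, in electronic energy in the gas phase, the change from B3LYP-D3(BJ)/def2-SVP to ωB97X-D/def2-TZVP//B3LYP-D3(BJ)/def2-SVP raises the barrier, counted from the complex of the two partners, by 2.8 kcal/mol.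

Now the barriers themselves, in the same order of levels. Level after level on the same structures (the saddle point and the minima on both sides, from B3LYP-D3(BJ)/def2-SVP), the barrier in electronic energy above the complex of the two partners in the gas phase reads 5.1 kcal/mol at B3LYP-D3(BJ)/def2-SVP, 4.9 kcal/mol at M06-2X/6-31G(d), 4.0 kcal/mol at PBE0-D3(BJ)/def2-TZVP, 6.7 kcal/mol at ωB97M-V/def2-TZVP, 7.0 kcal/mol at ωB97X-D/6-311+G(d,p) and 7.9 kcal/mol at ωB97X-D/def2-TZVP.

Last, the two ends of the path, again in the same order. The geometry's own level gives a -76.9 kcal/mol reaction energy between the minima at the two ends of the path, in electronic energy at B3LYP-D3(BJ)/def2-SVP in the gas phase. Next in my notes stands a -83.9 kcal/mol reaction energy between the minima at the two ends of the path, in electronic energy at M06-2X/6-31G(d)//B3LYP-D3(BJ)/def2-SVP in the gas phase. After that comes a -82.4 kcal/mol reaction energy between the minima at the two ends of the path, in electronic energy at PBE0-D3(BJ)/def2-TZVP//B3LYP-D3(BJ)/def2-SVP in the gas phase. The third single point gives a -81.1 kcal/mol reaction energy between the minima at the two ends of the path, in electronic energy at ωB97M-V/def2-TZVP//B3LYP-D3(BJ)/def2-SVP in the gas phase. The pair closes the list with a -81.2 kcal/mol reaction energy between the minima at the two ends of the path, in electronic energy at ωB97X-D/6-311+G(d,p)//B3LYP-D3(BJ)/def2-SVP in the gas phase and a -80.0 kcal/mol reaction energy between the minima at the two ends of the path, in electronic energy at ωB97X-D/def2-TZVP//B3LYP-D3(BJ)/def2-SVP in the gas phase.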